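What exactly changes in this step, `COC(=O)[C:4]1=[C:1](C)[C:6](=[O:7])[C:3](=[O:9])[O:2]1>>COC(=O)[C:4]([C:1](C)=[C:6]=[O:7])=[O:2].[C-:3]#[O+:9]`?

Let us start at the left side, a five-membered ring of C4, C1, C6, C3 and O2. C4 bears the methyl ester group, C1 bears a methyl group, C6 bears the ring-external oxygen O7, and C3 bears the ring-external oxygen O9. As drawn, from left to right, this step is a loss of carbon monoxide from a furan-2,3-dione to an alpha-oxoketene.

Two ring bonds break, O2-C3 and C3-C6, and both of them end at C3. That carbon leaves with O9 as carbon monoxide, `[C-:3]#[O+:9]`, drawn with a negative charge on C3 and a positive charge on O9. C3-O9, a double bond on the left, is a triple bond in this product. The other product is the open chain `COC(=O)[C:4]([C:1](C)=[C:6]=[O:7])=[O:2]`. No bond joins two atoms that were unbonded on the left; what is new on this side lies in the bond orders. O2-C4 rises to a double bond, making C4 a carbonyl carbon between the ester carbon and C1. C1-C4 drops to a single bond. C6-C1 rises to a double bond, and C6 now carries two double bonds, one to C1 and one to O7.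

One set of geometries, optimised at B3LYP-D3(BJ)/def2-SVP, serves both levels; a reaction energy is the difference between the separate, relaxed molecules of the two sides; the energies are electronic, in the gas phase. From B3LYP-D3(BJ)/def2-SVP to B3LYP-D3(BJ)/def2-TZVP this step's reaction energy goes from 18.8 kcal/mol to 11.5 kcal/mol, a shift of -7.3 kcal/mol. Within the class, over 350 counted steps, the shift has a median of -6.6 kcal/mol, eight of ten from -7.7 kcal/mol to -6.1 kcal/mol; this step is among those counted and lies inside that span. For a further step of this class, take 6.6 kcal/mol off the value at B3LYP-D3(BJ)/def2-SVP, and the result estimates its reaction energy at B3LYP-D3(BJ)/def2-TZVP, usually to within 1.1 kcal/mol, as far as that span reaches from the median; such a margin covers the move from one level to the other and says nothing of the error left at the second. On this step: 18.8 kcal/mol less 6.6 kcal/mol gives 12.2 kcal/mol; the calculation at B3LYP-D3(BJ)/def2-TZVP has 11.5 kcal/mol; 0.7 kcal/mol apart, inside the margin.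

How often such an estimate holds was counted on some computed cases of the class; for further cases it may hold less often.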